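`FC(F)(F)[C:2]1=[C:3](c2ccoc2)[C@@H:4]2CC[C@H:8]1[C:7]2=[O:5]`

The carbonyl carbon C7, double-bonded to O5, bridges C4 and C8 in the reaction `FC(F)(F)[C:2]1=[C:3](c2ccoc2)[C@@H:4]2CC[C@H:8]1[C:7]2=[O:5]>>[O+:5]#[C-:7].FC(F)(F)[C:2]1=[CH:8]CC[CH:4]=[C:3]1c1ccoc1`. C4 stands next to C3, which carries the furan ring. C8 stands next to C2, which carries the trifluoromethyl group. As drawn, C4-C7 and C8-C7 break, C4-C3 and C2-C8 rise to double bonds, C7-O5 rises to a triple bond, and C3-C2 drops to a single bond. C7 departs with O5, and the six-membered ring remains in the diene.

The step drawn here, read from left to right, is a cheletropic loss of carbon monoxide from a cyclic ketone to a diene.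

How high is the saddle point of this step, and which kind of energy does that height refer to? One convention comes first: what follows is electronic energy at ωB97M-V/def2-TZVP on geometries from B3LYP-D3(BJ)/def2-SVP in the gas phase, with each barrier counted from the reactant at its lowest located minimum, wherever nothing else is named. The climb from the ketone comes out as a 39.4 kcal/mol barrier in electronic energy above the reactant at its lowest located minimum at ωB97M-V/def2-TZVP//B3LYP-D3(BJ)/def2-SVP in the gas phase.

What happens once the vibrations of the molecule enter the count? With zero-point energy, the step carries a 36.9 kcal/mol barrier in electronic energy with zero-point energy above the reactant at its lowest located minimum at ωB97M-V/def2-TZVP//B3LYP-D3(BJ)/def2-SVP in the gas phase. Going from electronic energy to electronic energy with zero-point energy at B3LYP-D3(BJ)/def2-SVP in the gas phase lowers the barrier, counted from the reactant at its lowest located minimum, by 2.5 kcal/mol.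

And the enthalpy? The enthalpy of activation is the difference in heat content, at constant pressure, between the saddle point and the reactant. For this ketone the calculation arrives at a 37.3 kcal/mol barrier in enthalpy above the reactant at its lowest located minimum at ωB97M-V/def2-TZVP//B3LYP-D3(BJ)/def2-SVP in the gas phase.

Where does free energy place the saddle point? The harmonic treatment yields a 36.6 kcal/mol barrier in free energy (harmonic, 1 atm) above the reactant at its lowest located minimum at ωB97M-V/def2-TZVP//B3LYP-D3(BJ)/def2-SVP in the gas phase. Going from electronic energy to free energy (harmonic, 1 atm) at B3LYP-D3(BJ)/def2-SVP in the gas phase lowers the barrier, counted from the reactant at its lowest located minimum, by 2.8 kcal/mol.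

Does the treatment of the low modes alter this figure? The step now carries a 36.6 kcal/mol barrier in free energy (low modes after Grimme, 1 atm) above the reactant at its lowest located minimum at ωB97M-V/def2-TZVP//B3LYP-D3(BJ)/def2-SVP in the gas phase.

What of the standard state? The harmonic treatment now yields a 36.6 kcal/mol barrier in free energy (harmonic, 1 M) above the reactant at its lowest located minimum at ωB97M-V/def2-TZVP//B3LYP-D3(BJ)/def2-SVP in the gas phase. With the low modes treated as well, the step carries a 36.6 kcal/mol barrier in free energy (low modes after Grimme, 1 M) above the reactant at its lowest located minimum at ωB97M-V/def2-TZVP//B3LYP-D3(BJ)/def2-SVP in the gas phase.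

From where is the barrier counted? One molecule enters this step, so the choice lies between two minima of the ketone. Every figure so far starts at its lowest located minimum. The other start is the minimum at the reactant end of the path, and the count from there gives a 38.9 kcal/mol barrier in electronic energy above the minimum at the reactant end of the path at ωB97M-V/def2-TZVP//B3LYP-D3(BJ)/def2-SVP in the gas phase.

Where does the step lead?

The step ends at a 9.1 kcal/mol reaction energy in electronic energy between the minima at the two ends of the path at B3LYP-D3(BJ)/def2-SVP in the gas phase.

The path closes at a 6.6 kcal/mol reaction energy in electronic energy between the minima at the two ends of the path at ωB97M-V/def2-TZVP//B3LYP-D3(BJ)/def2-SVP in the gas phase.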